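Two bonds have to be made in `CC(=O)[N-:8]/[N+:4](C)=[N:9]/C.C[C:3]#[C:1]Br>>CC(=O)[N:8]1[N:4](C)[N:9](C)[C:3](C)=[C:1]1Br`: N9-C3 and N8-C1. As drawn, no bond breaks outright. N9-N4 drops to a single bond, and the triple bond C3-C1 drops to a double bond.

As drawn, from left to right, this step is a 1,3-dipolar cycloaddition of an azimine to an alkyne.

Which atom ends up on which? In the open chain, N8 carries the acetyl group and the formal negative charge, N4 carries a methyl group and the formal positive charge, and N9 carries a methyl group of its own. On the alkyne, C1 bears the bromine and C3 bears a methyl group. N9 therefore joins the methyl-bearing carbon and N8 joins the bromine-bearing carbon, so a five-membered ring closes, made of N8, N4, N9, C3 and C1.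

How high is the saddle point on the way to that ring? An answer needs a convention, and what follows is electronic energy at ωB97M-V/def2-TZVP on geometries from B3LYP-D3(BJ)/def2-SVP in the gas phase wherever nothing else is named, with each barrier counted from the separated molecules. The calculation finds a barrier of 13.8 kcal/mol in electronic energy above the separated molecules at ωB97M-V/def2-TZVP//B3LYP-D3(BJ)/def2-SVP in the gas phase.

Is that the one barrier of this step, or does the figure change with the method applied to the same structures? The saddle point can be kept in place while the energy is evaluated anew. With the saddle point and the minima on both sides kept as optimised at B3LYP-D3(BJ)/def2-SVP, the barrier in electronic energy above the separated molecules in the gas phase comes to 8.2 kcal/mol at B3LYP-D3(BJ)/def2-SVP, 17.9 kcal/mol at B3LYP/6-31G(d), 7.6 kcal/mol at B3LYP-D3(BJ)/6-31G(d) and 13.8 kcal/mol at ωB97M-V/def2-TZVP.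

How does each of the other two levels stand against the one that supplied the geometries? Each comparison can be taken on its own. Going from B3LYP-D3(BJ)/def2-SVP to B3LYP/6-31G(d)//B3LYP-D3(BJ)/def2-SVP, in electronic energy in the gas phase, raises the barrier, counted from the separated molecules, by 9.7 kcal/mol. In the second pairing, going from B3LYP-D3(BJ)/def2-SVP to B3LYP-D3(BJ)/6-31G(d)//B3LYP-D3(BJ)/def2-SVP, in electronic energy in the gas phase, moves the barrier, counted from the separated molecules, by 0.5 kcal/mol, which counts as about the same.

Where does the step lead, once the saddle point is crossed? The path ends at the ring `CC(=O)N1C(Br)=C(C)N(C)N1C`. The optimised structures yield a -55.1 kcal/mol reaction energy in electronic energy between the minima at the two ends of the path at B3LYP-D3(BJ)/def2-SVP in the gas phase. The step has a -56.7 kcal/mol reaction energy in electronic energy between the minima at the two ends of the path at ωB97M-V/def2-TZVP//B3LYP-D3(BJ)/def2-SVP in the gas phase.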